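`COC[N:9]=[N+:2]=[N-:1].c1coc(C[C:5]#[CH:7])n1`

Start with the bonds. I have to make N9-C5, and I have to make N1-C7. Nothing is drawn as breaking. Here is the whole step: `COC[N:9]=[N+:2]=[N-:1].c1coc(C[C:5]#[CH:7])n1>>COC[n:9]1[n:2][n:1][cH:7][c:5]1Cc1ncco1`. As drawn, from left to right, this step is a 1,3-dipolar cycloaddition of an azide to an alkyne.

Now the left side, one partner at a time. The azide is `COC[N:9]=[N+:2]=[N-:1]`. Its three nitrogens stand in a row: N9, N2, N1. N9 carries the methoxymethyl group. N2 bears a formal plus charge and N1, the terminal atom, a formal minus charge. The alkyne is `[CH:7]#[C:5]Cc1ncco1`. C7 is its end carbon and bears the hydrogen. C5 is its inner carbon and carries a methylene group. That methylene leads to a five-membered ring with one oxygen and one nitrogen. I leave that ring aside, because the drawing makes and breaks nothing in it.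

Next the right side. The drawn product is `COC[n:9]1[n:2][n:1][cH:7][c:5]1Cc1ncco1`. It holds a new five-membered ring beside the old one. Walking round it, I meet N9, N2, N1, C7 and C5, and then I am back at N9. The methoxymethyl group stays on N9. The methylene stays on C5. So those two groups stand on neighbouring ring atoms. The formal charges of the azide are gone from the drawing.

That settles the structures. Now I need numbers, and I fix their terms. Energies are given in electronic energy at B3LYP-D3(BJ)/def2-SVP in the gas phase and a barrier is counted from the complex of the two partners, unless something else is named. Bond orders are Wiberg bond orders in the IAO basis and charges are IAO charges.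

I keep my eye on two pairs of atoms, N9 with C5 and N1 with C7. 2% of the way along the stretch of the path in which the bonds change, the electronic energy at B3LYP-D3(BJ)/def2-SVP in the gas phase lies 11.7 kcal/mol above the complex of the two partners; N9-C5 measures 2.48 Å (bond order 0.07), N1-C7 measures 2.48 Å (0.07).

Where does the transition state lie? The transition state lies at 31% of the stretch of the path in which the bonds change.

How high is it? The calculation gives a barrier of 19.1 kcal/mol above the complex of the two partners, in electronic energy at B3LYP-D3(BJ)/def2-SVP in the gas phase. A second level gives a barrier of 23.6 kcal/mol above the complex of the two partners, in electronic energy at ωB97M-V/def2-TZVP//B3LYP-D3(BJ)/def2-SVP in the gas phase.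

How far have the bond changes come at that saddle point? Judged by how far the bond changes have come at the transition state, 23% on average (under 40% early, over 60% late), the transition state is early; the per cent of the stretch says where it lies on the way, which is another measure. The path runs in one stage.

I go on along the path and return to the same two pairs, N9 with C5 and N1 with C7. 49% of the way along the stretch of the path in which the bonds change, the electronic energy at B3LYP-D3(BJ)/def2-SVP in the gas phase lies 12.9 kcal/mol above the complex of the two partners; N9-C5 measures 2.04 Å (bond order 0.50), N1-C7 measures 1.89 Å (0.63).

From the point at 49% of that stretch the energy has 79.5 kcal/mol yet to fall to the minimum at the product end of the path. For this step the calculation finds a reaction energy of -66.6 kcal/mol between the minima at the two ends of the path, in electronic energy at B3LYP-D3(BJ)/def2-SVP in the gas phase.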